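`Cl[C:6]#[N+:3][N-:8]c1ccccc1.OC[C:7]#[CH:2]`

The bonds to make are C6-C2 and N8-C7, and both can be read off the reaction as drawn: `Cl[C:6]#[N+:3][N-:8]c1ccccc1.OC[C:7]#[CH:2]>>OC[c:7]1[n:8](-c2ccccc2)[n:3][c:6](Cl)[cH:2]1`. As drawn, from left to right, this step is a 1,3-dipolar cycloaddition of a nitrile imine to an alkyne.

The nitrile imine on the left is a chain of three atoms, C6, N3 and N8. C6 carries a chlorine atom and is joined to N3 by a triple bond. N3 bears the formal positive charge and N8 the formal negative charge, and a phenyl ring stands on N8. The partner is propargyl alcohol, a terminal alkyne with the triple bond C2-C7, a hydrogen on C2 and a hydroxymethyl group on C7. The drawing pairs the ends in one particular way: the chlorine-bearing carbon C6 bonds to the hydrogen-bearing alkyne carbon C2, and the phenyl-bearing nitrogen N8 bonds to C7, the alkyne carbon with the hydroxymethyl group. The product is one neutral molecule, a pyrazole, and its ring of five atoms is closed by the two new bonds. No link between atoms is gone outright as drawn: C6-N3 and C2-C7, triple bonds on the left, are ring bonds of the pyrazole, and the formal charges of N3 and N8 are absent from it. In the product, C2 lies between the ring carbons that carry the chlorine atom and the hydroxymethyl group.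

In this class two molecules become one; a reaction energy here is the product side's energy less the reactant side's, taken between the separate, relaxed molecules of the two sides; the geometries, the harmonic frequencies and the energies all come from one level, B3LYP-D3(BJ)/def2-SVP in the gas phase. For this step the calculation gives a reaction energy of -116.3 kcal/mol in electronic energy and of -110.4 kcal/mol with zero-point energy: its correction is +5.9 kcal/mol. Zero-point energy is what vibrations hold even at absolute zero; where two molecules join, part of their translation and rotation turns into new vibrations, which add to the product side's zero-point energy. Class aside, over 22,029 computed steps in which two molecules become one, none larger than 28 non-hydrogen atoms, the median correction is +4.5 kcal/mol, four in five from +3.4 kcal/mol to +5.6 kcal/mol; without a class to go by, the estimate is the electronic reaction energy plus 4.5 kcal/mol, give or take 1.1 kcal/mol. That count is mostly of cycloadditions, though, and a whole class of any kind can lie outside its margin. Narrowed to this class (384 counted steps) the median correction is +5.8 kcal/mol and four in five fall between +5.3 kcal/mol and +7.0 kcal/mol; this step lies inside that range. On a further step of the class the estimate of the reaction energy with zero-point energy is its electronic reaction energy plus 5.8 kcal/mol, give or take 1.2 kcal/mol, as far as that range reaches from the median; what the margin covers is the correction's spread, not the error of a reaction energy. For this step the count of molecules alone leads to -111.8 kcal/mol, the calculation to -110.4 kcal/mol: a gap of 1.4 kcal/mol, outside the count's margin of 1.1 kcal/mol. The class's rule, worked likewise: -116.3 kcal/mol plus 5.8 kcal/mol gives -110.5 kcal/mol, 0.1 kcal/mol from the computed -110.4 kcal/mol, inside the class's margin of 1.2 kcal/mol; the nearer estimate is the class's.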